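The bonds that have to be made and broken, named by their atom labels, can be read from the scheme `O=C(c1ccc([C:8]#[N+:2][S-:6])cc1)C(F)(F)F.Cl[C:3]#[CH:1]>>O=C(c1ccc(-[c:8]2[n:2][s:6][c:3](Cl)[cH:1]2)cc1)C(F)(F)F`.

As drawn, from left to right, this step is a 1,3-dipolar cycloaddition of a nitrile sulfide to an alkyne.

The first molecule is `O=C(c1ccc([C:8]#[N+:2][S-:6])cc1)C(F)(F)F`. Its benzene ring carries two groups in para positions: a ketone whose carbonyl carbon bears a trifluoromethyl group, and C8. C8 is tied by a triple bond to N2, and N2 is bonded to S6. N2 has a formal plus charge and S6 a formal minus charge. Beyond the benzene ring, C8 bears nothing but N2, and S6 bears nothing but N2. The ketone and its trifluoromethyl group stand apart from the reacting atoms, and none of their bonds changes in the drawn reaction.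

The second molecule is `[CH:1]#[C:3]Cl`, chloroacetylene. Its two carbons, C1 and C3, share a triple bond. C3 carries the chlorine and C1 carries the hydrogen.

Two bonds have to be made: C8-C1 and S6-C3. The hydrogen-bearing carbon joins C8, and the chlorine-bearing carbon joins sulfur. Nothing has to be broken outright, as every pair of atoms bonded on the left is still bonded on the right. C8-N2 and C1-C3 each remain as bonds, but each is drawn as a triple bond on the left and as a ring bond on the right.

What is new in the product, `O=C(c1ccc(-[c:8]2[cH:1][c:3](Cl)[s:6][n:2]2)cc1)C(F)(F)F`, is a five-membered isothiazole ring made of S6, N2, C8, C1 and C3. In it C8 bears the benzene ring, C1 its hydrogen and C3 its chlorine, and the formal charges on N2 and S6 are gone.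

In this class two molecules meet at the saddle point; level, geometries and harmonic frequencies: B3LYP-D3(BJ)/def2-SVP; ideal gases, 298.15 K, 1 atm each; barriers count from the separated molecules.

From electronic to Gibbs free energy a barrier adds three changes: zero-point energy, thermal enthalpy, and entropy times minus the temperature.

In electronic energy 8.5 kcal/mol, in free energy 19.3 kcal/mol: this reaction's correction comes to +10.8 kcal/mol.

The entropy term alone comes to +10.8 kcal/mol: at the saddle point two molecules move as one unit, and free motion has turned into vibration.

Over 337 counted reactions of the class: a median of +12.0 kcal/mol, +10.6 kcal/mol to +13.8 kcal/mol for four in five; here it lies inside that range.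

For a further reaction of the class: its electronic barrier plus 12.0 kcal/mol, margin 1.8 kcal/mol: enough in at least four of five counted reactions.

Here: 20.5 kcal/mol by the sum, 19.3 kcal/mol by the calculation: 1.2 kcal/mol apart, inside the margin.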